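Begin where the forecaster began, with what it could see. It had the structures, the bonds that change, the level and the medium in front of it. It had no number from the calculation: no energy, no distance, nothing about the path. You get the same view of the step: `C=C(c1ccco1)/[CH:3]=[CH:6]\[CH:5]=[CH:8]/[CH3:9]>>C=C(c1ccco1)[CH2:3]/[CH:6]=[CH:5]\[CH:8]=[CH2:9]`.

The step drawn here, read from left to right, is a [1,5]-sigmatropic hydrogen shift.

Read the left side with care. H9 sits on C9, the methyl carbon at the end of the chain. The double bonds lie at C3-C6 and C5-C8, and C3 is joined to a carbon that carries a methylene end and the furan ring. On the right side, the former H9 sits on C3, which is now saturated. So H9-C3 forms and H9-C9 breaks. C9-C8 and C5-C6 each rise to a double bond, while C8-C5 and C6-C3 each drop to a single bond.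

What can you say from that alone, with no computer at hand? The forecaster reasoned that the starting diene belonged to one conjugated stretch with the alkene and the furan ring. It reasoned that saturating C3 would cut the new diene off from both, and that the product would be less stable than the reactant. The forecaster argued that the transition state could not keep the full conjugation of the reactant, so the barrier should be raised by that. The hydrogen was expected to stand roughly midway between C9 and C3, which would make the transition state central. The forecaster reasoned that an uphill step would leave H9-C3 slightly shorter than H9-C9. The forecaster guessed one figure for the barrier and one for each of these two distances.

Now open the calculation. Unless something else is named, an energy here is an electronic energy at ωB97M-V/def2-TZVP on geometries from B3LYP-D3(BJ)/def2-SVP in the gas phase and a barrier is counted from the minimum at the reactant end of the path.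

How do the two ends of the path compare? The calculation reports a 1.7 kcal/mol reaction energy between the minima at the two ends of the path, in electronic energy at ωB97M-V/def2-TZVP//B3LYP-D3(BJ)/def2-SVP in the gas phase.

And how high is the climb between them? It comes out as a barrier of 38.0 kcal/mol above the minimum at the reactant end of the path, in electronic energy at ωB97M-V/def2-TZVP//B3LYP-D3(BJ)/def2-SVP in the gas phase. The blind forecast of 39.0 kcal/mol for the barrier in electronic energy above the minimum at the reactant end of the path at ωB97M-V/def2-TZVP//B3LYP-D3(BJ)/def2-SVP in the gas phase proved 1.0 kcal/mol too high, which counts as a hit.

Next, follow the hydrogen on its way across. Where does it start? The optimised reactant has an H9-C9 distance of 1.10 Å at the reactant end of the path. The optimised transition state has an H9-C9 distance of 1.43 Å at the transition state. The forecast of 1.45 Å for H9-C9 proved 0.02 Å too long, which counts as a hit.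

Turn now to the other carbon, where you can read the same bond from the far end of the path. The computed product has an H9-C3 distance of 1.10 Å at the product end of the path, and the transition state has an H9-C3 distance of 1.46 Å at the transition state. The forecast of 1.42 Å for H9-C3 proved 0.04 Å too short, which counts as a hit.

Put the two distances side by side. H9-C3 at the transition state, 1.46 Å, and H9-C9, 1.43 Å, are about the same.

Distances place the hydrogen, but what do the bonds themselves look like at that point? The bond orders are of Wiberg's kind, in the IAO basis and the charges are IAO charges, at B3LYP-D3(BJ)/def2-SVP. The two bonds to H9 come out with a bond order of 0.44 for H9-C3 at the transition state and a bond order of 0.46 for H9-C9. Along the chain, the bonds on their way to double bonds show a bond order of 1.42 for C9-C8 and a bond order of 1.52 for C5-C6. The bonds on their way to single bonds show a bond order of 1.40 for C8-C5 and a bond order of 1.31 for C6-C3.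

What about the charge on the atom in transit? The calculation has H9 with a charge of 0.14 e at the reactant end of the path and H9 with a charge of 0.14 e at the transition state. The carbon it leaves appears as C9 with a charge of -0.39 e at the reactant end of the path and C9 with a charge of -0.34 e at the transition state. The carbon it reaches appears as C3 with a charge of -0.14 e at the reactant end of the path and C3 with a charge of -0.21 e at the transition state.

Last question: how far has the step come at the top of the climb? H9-C3 has covered 47% of the way to its product bond order, and H9-C9 has covered 52% of the way to its product bond order. On average the two forming and breaking bonds stand at 49% of their change in bond order. At the transition state, H9-C9 and H9-C3 are about equally far along, and along the path H9-C9 and H9-C3 change together. The path runs in one stage. The blind forecast that the transition state would be central holds: the transition state is central.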